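`c1cc2NC(=O)Cc2cc1N[C:5](=O)[C:1](=O)[N:9]1[CH2:6][CH2:3][CH:4]([CH2:2][CH2:7]1)[CH2:8]c1ccc(F)cc1`

The part that moves is the piperidine ring C7-C2-C4-C3-C6-N9 of this oxalyl diamide: `c1cc2NC(=O)Cc2cc1N[C:5](=O)[C:1](=O)[N:9]1[CH2:6][CH2:3][CH:4]([CH2:2][CH2:7]1)[CH2:8]c1ccc(F)cc1`. Ring nitrogen N9 is bonded to the carbonyl carbon C1, which is bonded in turn to the second carbonyl carbon C5, and the amide nitrogen on C5 leads to the benzene ring of an oxindole. Across the ring from N9, C4 carries the methylene C8, and C8 carries a fluorophenyl ring. No bond forms or breaks along the step, and one drawing serves for start and end. Ring atoms C2, C3, C6 and C7 are methylene groups, and C4 is the lone methine. The step is a piperidine ring passing out of its chair. C8 on C4 is equatorial in the starting chair. A chair lies at the start and a twist-boat at the end. The origin of energies and structures is OrbMol v2, which is a neural network potential.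

The forecaster reasoned from the drawing that N9, carrying the oxalyl amide carbon C1, was essentially planar, with its lone pair delocalised into the carbonyl, and that this flattening removed some of the torsional strain an all-carbon ring has to fight through. Both the barrier and the twist-boat penalty were therefore placed a little below those of the carbocycle. The forecaster still saw the ring eclipsing bonds around C2-C4 and C3-C4 on the way out of the chair, through a half-chair-like transition region. The amide plane was expected to stay largely intact, with C6 and C7 remaining nearly coplanar with C1, and the strain between the carbonyl oxygens and the hydrogens on C6 and C7 was thought to change only a little, perhaps easing as the ring twisted. The benzyl group at C4 was judged able to settle into a pseudo-equatorial position in the twist-boat and to add little penalty, perhaps rotating to avoid flagpole-type contacts. The fluorophenyl ring and the distant oxindole-bearing amide seemed too far away to matter, barring some gas-phase folding. The twist-boat was therefore taken for a true shallow minimum, with the barrier well above it.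

Barriers count from the starting minimum, as gas-phase electronic energy, if nothing else is said. The climb out of the chair crosses a saddle point 7.4 kcal/mol above the start in electronic energy, and the same passage amounts to a barrier of 7.5 kcal/mol in free energy at 298 K, low modes treated after Grimme. The path was traced from a single starting conformer. The guess for the barrier in electronic energy, 9.5 kcal/mol, lay 2.1 kcal/mol too high. The potential stands in for ωB97M-V in def2-TZVPD. Two readings, one of the whole ring and one of N9, track the geometry along the path. In the chair the total pucker of the ring is 0.56 Å, at the transition state 0.61 Å, in the twist-boat 0.77 Å. The departure from flat about C1-N9 is about 5° at the saddle point. Two energy differences then describe the end of the step. The second minimum sits 4.3 kcal/mol above the first in electronic energy. In free energy at 298 K, the end minus the start is 4.4 kcal/mol. The guess of 4.6 kcal/mol for end minus start in electronic energy was 0.3 kcal/mol too high. That leaves a return barrier of 3.1 kcal/mol in electronic energy. This is the first leg of a ring inversion; the way on to the other chair was not computed.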